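Here is the problem as it is set. A propyl urea falls apart into an imine and formamide: `CC[CH2:8][NH:5][C:4](N)=O>>[H]/[N:5]=[CH:8]\CC.N[CH:4]=O`. You are asked how high the barrier is and what the reaction energy is. On the convention: unless something else is named, an energy here is an electronic energy at B3LYP-D3/TZVP in the gas phase, and a barrier is counted from the reactant as the data set optimised it on its own. Bond orders and charges are ours, at B3LYP-D3(BJ)/def2-SVP on the geometries of the RGD1 data set; the energies are that set's own, at B3LYP-D3/TZVP; the set assigned the saddle point to this reaction with a trained classifier, and it reports no path followed from it at a DFT level.

Now the solution, and you begin with the drawn structures. What is bonded to what in the reactant? N5 sits between the carbonyl carbon C4 and the chain carbon C8, and C8 carries H8. What do the products show? The former H8 stands on C4 in formamide, and C8 and N5 share a double bond in the imine. So C4-H8 forms, C8-H8 breaks, N5-C4 breaks, and C8-N5 rises to a double bond. How many atoms take part? Four: H8, C8, N5 and C4, and they close a ring of four atoms at the saddle point.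

What would you guess from the structures alone? The forecaster reasoned that a hydrogen handed over inside so small a ring should be expensive, because its orbital could not line up with both carbons at once. It reasoned further that the urea would have to give up the conjugation of N5 with the carbonyl group as the bond stretches, and it expected that cost to be substantial. The forecaster judged that the neighbouring groups would help only a little. From this it expected a barrier above that of ordinary polar steps, in the range it thought typical of unimolecular four-centre eliminations.

How high is the climb, then? The calculation gives a barrier in electronic energy at B3LYP-D3/TZVP in the gas phase (above the reactant as the data set optimised it on its own) that comes to 95.2 kcal/mol. On the barrier: the blind forecast of 70.0 kcal/mol for the barrier in electronic energy at B3LYP-D3/TZVP in the gas phase (above the reactant as the data set optimised it on its own) came out 25.2 kcal/mol too low.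

Next, the geometry of the ring. The forecaster thought that breaking the bond from C8 to hydrogen would be the hardest part, and it thought C4 only a moderate taker of that hydrogen. It therefore expected the hydrogen transfer to be somewhat beyond its middle. For the bond from N5 to C4 the forecaster expected a considerable stretch, short of a complete break.

Where do the atoms stand at the saddle point? The calculation gives 1.29 Å for C4-H8 and 1.65 Å for C8-H8 and 1.64 Å for N5-C4 at the transition state. On the breaking bond to hydrogen: the forecast of 1.40 Å for C8-H8 came out 0.25 Å too short. On the breaking bond to nitrogen: the forecast of 1.85 Å for N5-C4 came out 0.21 Å too long.

Lengths are one measure; how far has each bond changed? A word on the measure: the bond orders are of Wiberg's kind, in the IAO basis and the charges are IAO charges, at B3LYP-D3(BJ)/def2-SVP on the data set's geometries. For the hydrogen's two bonds, C8-H8 stands at 73% of its change in bond order at the transition state, and C4-H8 stands at 63% of its change in bond order. For the bond in the urea, N5-C4 stands at 38% of its change in bond order. Set against the hydrogen's old bond, C8-H8 is further along than N5-C4 at the transition state. And the bond that becomes the imine double bond? There the calculation gives a C8-N5 bond order of 1.26 at the transition state. Over the whole ring, the transition state is central.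

One question of the problem remains: where do the products lie? The calculation gives a reaction energy in electronic energy at B3LYP-D3/TZVP in the gas phase (between the molecules of the two sides, each as the data set optimised it on its own) that comes to 28.6 kcal/mol. For the way back, from imine and formamide to the urea, it gives a 66.5 kcal/mol reverse barrier in electronic energy at B3LYP-D3/TZVP in the gas phase (above the separate products, each as the data set optimised it on its own).

The answer: a barrier of 95.2 kcal/mol in electronic energy at B3LYP-D3/TZVP in the gas phase (above the reactant as the data set optimised it on its own); a reaction energy of 28.6 kcal/mol in electronic energy at B3LYP-D3/TZVP in the gas phase (between the molecules of the two sides, each as the data set optimised it on its own).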